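`F/[CH:6]=[CH:7]/CCC/[CH:8]=[CH:4]/[CH:2]=[CH:5]/Cl`

Question: how high is the barrier of the step drawn below, and how does its value depend on the level of theory?

Fluorine sits on C6 and chlorine on C5, the two carbons joined by the new bond C5-C6. C7 and C8, joined by the new bond C8-C7, each carry one end of a chain of three methylene groups. The step as drawn is `F/[CH:6]=[CH:7]/CCC/[CH:8]=[CH:4]/[CH:2]=[CH:5]/Cl>>F[C@@H:6]1[C@H:7]2CCC[C@H:8]2[CH:4]=[CH:2][C@H:5]1Cl`. As drawn, from left to right, this step is an intramolecular Diels-Alder reaction. C4-C2 rises to a double bond, while C8-C4, C2-C5 and C7-C6 each drop to a single bond. The product has a six-membered ring fused to a five-membered ring. At the saddle point the ring fusion is cis.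

The forecaster reasoned that neither partner was activated. It thought the fluorine a weak perturbation and expected the chlorine to do little. It reasoned that the tether would help but would also force a twisted saddle point. The forecaster concluded that the barrier should lie somewhat above that of an unactivated case. For the energy released, the forecaster reasoned that two pi bonds giving way to two new single bonds should make the step strongly exothermic. It thought that the cis-fused frame and the two neighbouring halogens would temper that a little.

The level is ωB97M-V/def2-TZVP//B3LYP-D3(BJ)/def2-SVP in the gas phase, the energies are given in electronic energy and a barrier is counted from the reactant at its lowest located minimum, unless something else is named. For the saddle point the calculation gives a barrier that comes to 30.0 kcal/mol above the reactant at its lowest located minimum, in electronic energy at ωB97M-V/def2-TZVP//B3LYP-D3(BJ)/def2-SVP in the gas phase. On the height of that climb, the blind forecast of 26.0 kcal/mol for the barrier in electronic energy above the reactant at its lowest located minimum at ωB97M-V/def2-TZVP//B3LYP-D3(BJ)/def2-SVP in the gas phase was 4.0 kcal/mol too low.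

The same geometries can be carried through other levels. The barrier in electronic energy above the reactant at its lowest located minimum in the gas phase, always with the saddle point and the minima on both sides as optimised at B3LYP-D3(BJ)/def2-SVP, comes to 24.7 kcal/mol at B3LYP-D3(BJ)/def2-SVP, 31.7 kcal/mol at B3LYP/6-31G(d), 24.5 kcal/mol at B3LYP-D3(BJ)/6-31G(d), 27.7 kcal/mol at M06-2X/6-311+G(d,p) and 30.0 kcal/mol at ωB97M-V/def2-TZVP. Next come the shifts against the level of the geometries themselves. In one case, in electronic energy in the gas phase, the change from B3LYP-D3(BJ)/def2-SVP to B3LYP/6-31G(d)//B3LYP-D3(BJ)/def2-SVP raises the barrier, counted from the reactant at its lowest located minimum, by 7.0 kcal/mol. In another, in electronic energy in the gas phase, the change from B3LYP-D3(BJ)/def2-SVP to B3LYP-D3(BJ)/6-31G(d)//B3LYP-D3(BJ)/def2-SVP moves the barrier, counted from the reactant at its lowest located minimum, by 0.2 kcal/mol: the two values count as about the same. And in a third, in electronic energy in the gas phase, the change from B3LYP-D3(BJ)/def2-SVP to M06-2X/6-311+G(d,p)//B3LYP-D3(BJ)/def2-SVP raises the barrier, counted from the reactant at its lowest located minimum, by 3.0 kcal/mol.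

Beyond the saddle point, the step leads to the product `F[C@@H]1[C@H]2CCC[C@H]2C=C[C@H]1Cl`. The calculation finds a reaction energy of -43.2 kcal/mol between the minima at the two ends of the path, in electronic energy at ωB97M-V/def2-TZVP//B3LYP-D3(BJ)/def2-SVP in the gas phase. The same path has a reaction energy of -38.1 kcal/mol between the minima at the two ends of the path, in electronic energy at B3LYP-D3(BJ)/def2-SVP in the gas phase. The step also has a reaction energy of -40.3 kcal/mol between the reactant and the product, each at its lowest located minimum, in electronic energy at ωB97M-V/def2-TZVP//B3LYP-D3(BJ)/def2-SVP in the gas phase. The blind forecast of -40.0 kcal/mol for the reaction energy in electronic energy between the reactant and the product, each at its lowest located minimum at ωB97M-V/def2-TZVP//B3LYP-D3(BJ)/def2-SVP in the gas phase was 0.3 kcal/mol too high, which counts as a hit.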